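Look at the reacting atoms in the step as drawn, `Cc1c[n:6]([CH3:3])[n:7][n:8]1>>Cc1c[n+:6]([CH2-:3])[nH:7][n:8]1`: C3 is a methyl carbon on ring nitrogen N6, one of its three hydrogens is H3, and N7, the ring atom next door, bears no group at all. In this step, as in every member of its class, a hydrogen-nitrogen bond forms and a carbon-hydrogen bond breaks; the members are steps that start from one molecule, all from two public data sets and recomputed here. Membership goes by the changing bonds and by which of them share an atom, not by what else the molecule bears; the largest member has 9 non-hydrogen atoms.

What is the molecule you start from? It is a triazole, a five-membered ring of three nitrogens in a row and two carbons, carrying two methyl groups. Where does the other methyl group sit? On the ring carbon bonded to N8, the other end of the nitrogen row, while the ring carbon bonded to N6 bears a hydrogen. Which bonds do you read off between the named atoms? C3-H3 breaks and N7-H3 forms, with H3 passing between two atoms that are both bonded to N6. And what is new in the product? N7 now bears the former H3, N6 carries a formal positive charge, and C3 is a methylene end with a formal negative charge, holding two hydrogens. The two charges stand on neighbouring atoms, and the molecule as a whole is neutral as drawn.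

Electronic energies in the gas phase, barriers from the minimum at the reactant end of the path; both levels on geometries from B3LYP-D3(BJ)/def2-SVP. Between B3LYP-D3(BJ)/def2-SVP and ωB97M-V/def2-TZVP this step's barrier moves by +1.4 kcal/mol: from 70.1 kcal/mol to 71.5 kcal/mol. Its class, 223 steps computed alike, has a median of -0.8 kcal/mol for that change, with eight of ten from -2.2 kcal/mol to +1.9 kcal/mol: this step lies inside that span. Here the allowance outweighs the class's median move, -0.8 kcal/mol; what carries over to a next step computed alike is the barrier at B3LYP-D3(BJ)/def2-SVP plus the class's median, with an allowance of 2.7 kcal/mol, as an estimate of the barrier at ωB97M-V/def2-TZVP: the sum lay that near in eight of ten or more of the steps counted. 1.4 kcal/mol is this step's miss with nothing added, 2.2 kcal/mol its miss with the median added (70.1 kcal/mol gives 69.3 kcal/mol, against 71.5 kcal/mol at ωB97M-V/def2-TZVP); the second is within the allowance; for this one step adding the median widens the miss. This step belongs to the 223 steps counted.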